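Take a look at this reaction with me: `Fc1ccccc1[C:1]#[N+:8][S-:3].FC(F)[C:2]#[CH:7]>>Fc1ccccc1-[c:1]1[n:8][s:3][c:2](C(F)F)[cH:7]1`. Which bonds have to be made? Two of them: C1-C7 and S3-C2. Which have to break? None of the links between atoms goes altogether. C1-N8 and C7-C2 are triple bonds on the left and ring bonds on the right.

The step drawn here, read from left to right, is a 1,3-dipolar cycloaddition of a nitrile sulfide to an alkyne.

Now go through the partners. On the left stands the nitrile sulfide, a chain of three atoms: C1, N8, S3. You see C1 joined to N8 by a triple bond, a formal plus charge on N8, and a formal minus charge on S3 at the end of the chain. What sits on C1? A phenyl ring, and that ring has a fluorine on the carbon right next to the one that holds C1, the ortho position. S3 carries nothing beyond its bond to N8.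

The second partner is the alkyne, with C2 and C7 joined by a triple bond. What sits on its two carbons? C7 bears one hydrogen, so this is a terminal alkyne. C2 bears the difluoromethyl group, a carbon with two fluorines and one hydrogen.

Which end meets which? As drawn, C1 takes C7, the carbon with the hydrogen, and S3 takes C2, the carbon with the difluoromethyl group. N8 takes no new partner and stays between C1 and S3.

Now read the atoms round the product: C1, N8, S3, C2, C7, and back to C1. The product is an isothiazole, a five-membered ring with nitrogen and sulfur side by side. What has become of the formal charges? The product is drawn with none. And the groups? The ortho-fluorophenyl group stands on C1, between N8 and C7 in the ring. The difluoromethyl group stands on C2, next to S3. The hydrogen stands on C7, the ring atom between C1 and C2. All three fluorines stay where they are drawn.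

How far a bond has come means the share that it has made of its change in Wiberg bond order between the path's two ends; energies are electronic, at B3LYP-D3(BJ)/def2-SVP, in the gas phase, counted from the complex of the two partners. The barrier comes to 14.2 kcal/mol, the reaction energy to -71.6 kcal/mol. At the saddle point C1-C7 measures 2.30 Å (bond order 0.23) and S3-C2 measures 2.74 Å (bond order 0.21). On the mean the two forming bonds have come 18% of their way at the saddle point; the 205 steps of its class computed alike show a median of 18%, eight of ten between 16% and 20%: this step lies inside that span. Up to a reaction energy of -75.4 kcal/mol, their median, these steps make up the more downhill half, with saddle points at a median of 17%; the other half at 19%: in this class the bonds have come less far at the saddle points of the more downhill steps; this step is of the less downhill half. Three classes computed alike, in the order of their median reaction energies, each with that median and with the median of how far the bonds have come at its saddle points: this step's own class, 205 steps: -75.4 kcal/mol, 18%; 37 steps of the kind a transfer of two hydrogens from formic acid to an imine, drawn as one step: -17.3 kcal/mol, 50%; 74 steps of the kind a loss of dinitrogen from a 2,5-disubstituted tetrazole to a nitrile imine: +20.4 kcal/mol, 68%. Within 2 points of the median of this step's class: there lie eight of ten or more of its steps, and so much a next step of the class has to allow for; less far the more downhill that next step is. B3LYP-D3(BJ)/def2-SVP puts this step's reaction energy too high: on the same geometries ωB97M-V/def2-TZVP gives -81.3 kcal/mol. At ωB97M-V/def2-TZVP the median reaction energy for this step's class would be about -83 kcal/mol in place of -75.4 kcal/mol.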